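As drawn, the pair starts from a furan ring and an aldehyde, and the reaction of the methoxy member is `CO[c:4]1o[cH:2][cH:8][cH:7]1.Fc1cccc([CH:9]=[O:1])c1>>CO[C@@:4]12O[C@@H:2]([CH:8]=[CH:7]1)[C@@H:9](c1cccc(F)c1)[O:1]2`. The aldehyde `[O:1]=[CH:9]c1cccc(F)c1` stays the same, while its partner is `CO[c:4]1[cH:7][cH:8][cH:2]o1` in one member and `CS[c:4]1[cH:7][cH:8][cH:2]o1` in the other. The ring of five atoms holds the ring oxygen, C2, C8, C7 and C4, and both C2 and C4 are bonded to that oxygen. C2 carries a hydrogen. C4 carries the group that is changed, so the change sits directly on an atom that gains a bond. Two bonds form: C2-C9 joins the ring to the aldehyde carbon, and C4-O1 joins it to the aldehyde oxygen. In the product, C8-C7 rises to a double bond and C9-O1 drops to a single bond. The atom attached to C4 is oxygen in one member and sulfur in the other.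

The forecaster pictured a partly cationic C4 that the attached lone pair would stabilise. It reasoned that an oxygen lone pair would overlap with the carbon p orbital better than the more diffuse sulfur lone pair. The forecaster argued that three oxygens on C4 in the methoxy product would be a well-stabilised arrangement, and it expected part of that gain to appear as C4-O1 starts to form. The forecaster concluded that the methoxy member would have the lower barrier, and it guessed a gap in kilocalories per mole.

Unless something else is named, an energy here is an electronic energy at ωB97M-V/def2-TZVP on geometries from B3LYP-D3(BJ)/def2-SVP in the gas phase and a barrier is counted from the separated molecules. The blind forecast that the methoxy member would have the lower barrier holds: the barrier in electronic energy above the separated molecules at ωB97M-V/def2-TZVP//B3LYP-D3(BJ)/def2-SVP in the gas phase for the methylthio member, 20.5 kcal/mol, is higher than that for the methoxy member, 14.6 kcal/mol. The blind forecast of 2.0 kcal/mol for the gap by which the methoxy member would lie below the other, both barriers taken in electronic energy above the separated molecules at ωB97M-V/def2-TZVP//B3LYP-D3(BJ)/def2-SVP in the gas phase, came out 3.9 kcal/mol too small. Stated from one member to the other, the barrier in electronic energy above the separated molecules at ωB97M-V/def2-TZVP//B3LYP-D3(BJ)/def2-SVP in the gas phase of the methylthio member lies 5.9 kcal/mol above that of the methoxy member.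

The transition states come next, and the bond orders are of Wiberg's kind, in the IAO basis, at B3LYP-D3(BJ)/def2-SVP. The varied group stands on C4. The bond to ask about next is C4-O1. In the calculation, the share of its change in bond order that C4-O1 has made at the transition state of the methylthio member, 39%, is larger than that at the transition state of the methoxy member, 33%. The other new bond starts at C2, the ring carbon that carries the hydrogen. For this bond, the share of its change in bond order that C2-C9 has made at the transition state of the methylthio member, 73%, is larger than that at the transition state of the methoxy member, 67%. Inside each member the two bonds can also be set against each other: C2-C9 is further along than C4-O1 at the transition state of the methoxy member, and at the transition state of the methylthio member, C2-C9 is further along than C4-O1. For the two bonds as a pair, the mean share of their change in bond order that the two forming bonds have made at the transition state of the methoxy member, 50%, is smaller than that at the transition state of the methylthio member, 56%. On how evenly they change, the synchronicity at the transition state of the methoxy member, 0.65, and that at the transition state of the methylthio member, 0.70, are about the same. The transition state is central in both members.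

Where the step ends is a separate question, and there the reaction energy in electronic energy between the separate, relaxed molecules of the two sides at ωB97M-V/def2-TZVP//B3LYP-D3(BJ)/def2-SVP in the gas phase for the methylthio member, 2.5 kcal/mol, is higher than that for the methoxy member, -4.2 kcal/mol. A second pair of barriers comes from the method that supplied the geometries: the barrier in electronic energy above the separated molecules at B3LYP-D3(BJ)/def2-SVP in the gas phase for the methylthio member, 19.4 kcal/mol, is higher than that for the methoxy member, 13.5 kcal/mol.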